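In `C/[CH:6]=[N+:4](/C)[O-:7].FC(F)(F)OC[C:3]#[CH:9]>>C[C@H:6]1[N:4](C)[O:7][C:3](COC(F)(F)F)=[CH:9]1`, two bonds have to be made: C6-C9 forms between the carbon end of the nitrone and the terminal carbon of the alkyne, and O7-C3 forms between the nitrone oxygen and the inner alkyne carbon. No bond is drawn as breaking. C6-N4 drops to a single bond, and C9-C3 goes from a triple bond to a double bond.

Now the partners, for later reference. The nitrone has a positive charge on N4 and a negative charge on O7, which is bonded to N4. N4 carries a methyl group. C6, doubly bonded to N4 in the nitrone, carries a methyl group and one hydrogen. In the alkyne, C9 carries its terminal hydrogen, and C3 carries a methylene group. That methylene group is bonded to an ether oxygen, which bears the trifluoromethyl group.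

The product has a new ring of five atoms, with N4 and O7 now neutral, C6 now a saturated stereocentre, and O7 now bearing C3.

A card (the numbers of one class's reactions, counted together) of this reaction's class rests on 55 reactions that we have computed ourselves; each is, as drawn, a 1,3-dipolar cycloaddition of a nitrone to an alkyne; without exception they pair a nitrone with a terminal alkyne; where a reaction has more than one path, the card counts the one that bonds the substituted carbon of the alkyne to the oxygen end of the dipole. At ωB97M-V/def2-TZVP//B3LYP-D3(BJ)/def2-SVP in the gas phase, all energies are electronic; a barrier counts from the separated molecules. Half of the card's barriers lie under 10.6 kcal/mol, half over it; the middle eight tenths reach from 8.0 kcal/mol to 12.7 kcal/mol. The card checks itself: one member is left out and estimated by the median of the rest, and so each in turn; the mean miss is 1.5 kcal/mol, and for 67% of the members the estimate comes within two kcal/mol. The card's estimate for this reaction, made without it, comes to 10.6 kcal/mol. Computed, this reaction's barrier comes to 10.5 kcal/mol. This barrier lies inside the span in which eight of ten of the card's barriers lie. The estimate stands 0.1 kcal/mol too high, which is smaller than the 1.5 kcal/mol that the card errs by on the mean. At the saddle point, eight of ten of the card's reactions show C6-C9 at 2.13 Å to 2.20 Å; estimate 2.16 Å, calculation 2.15 Å; eight of ten of the card's reactions show O7-C3 at 2.07 Å to 2.24 Å; estimate 2.16 Å, calculation 2.17 Å.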